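Student: If I see only the two drawn molecules, how high a barrier and what kind of transition state can I work out for this ring closure?

Let me answer by following a forecaster who had nothing but the structures. On seeing them, the forecaster thought of a three-atom unit adding across a carbon-carbon double bond. Before its reasoning, the names: partner A is `C[Si](C)(C)[CH:8]=[N+:4]=[N-:9]`, which bears N4, C8 and N9, and partner B is `C[C:2]1=[CH:7]C(=O)OC1=O`, which bears C2 and C7. The whole change, with labels, is `C[Si](C)(C)[CH:8]=[N+:4]=[N-:9].C[C:2]1=[CH:7]C(=O)OC1=O>>C[Si](C)(C)[C@@H:8]1[N:4]=[N:9][C@:2]2(C)C(=O)OC(=O)[C@H:7]12`. Reading the drawing alone, C8-C7 forms and N9-C2 forms, and the five atoms C8, N4, N9, C2 and C7 end up in a new ring joined to the anhydride ring. C2 carries a methyl group, C7 carries a hydrogen, and C8 carries the trimethylsilyl group.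

The forecaster reasoned that C8 would be the nucleophilic end of the three-atom unit. It reasoned that the two carbonyl groups should make the double bond of the anhydride a strong taker of electrons. It expected the filled orbital of the diazo compound and the empty orbital of the alkene to carry the main interaction. From this pairing the forecaster expected C8-C7 to be the more advanced of the two contacts at the saddle point. The nitrogen-carbon contact should stay noticeably longer in the forecaster's view, since the methyl group on C2 and the silyl group were thought to push those ends apart, mistakenly in the case of the silyl group, which sits on C8 at the other contact. For the height of the climb, the forecaster argued that the two carbonyl groups should keep it low for a reaction of this type, and that the silyl group should push the filled orbital of the diazo compound up and so help further. The forecaster assumed that the ring closure would release a fair amount of energy. A low climb of that sort should, it reasoned, put the saddle point close to the starting molecules.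

Now to what the calculation has to say, geometry first. In the optimised saddle point the reacting atoms form a ring of five atoms, and the carbon-carbon contact appears as C8-C7 measuring 2.13 Å at the transition state. The forecast of 2.20 Å for C8-C7 is 0.07 Å longer than the calculated value and counts as a hit. The other contact is N9-C2 measuring 2.23 Å. On that nitrogen-carbon distance, the forecast of 2.60 Å for N9-C2 is 0.37 Å longer than the calculated value.

Lengths are one way of asking how far the bonds have come; bond orders are another. A word on conventions here: charges are IAO charges and bond orders are Wiberg bond orders in the IAO basis, at B3LYP-D3(BJ)/def2-SVP. By that count C8-C7 stands at 44% of its change in bond order at the transition state, and N9-C2 stands at 32% of its change in bond order. The motion along the reaction coordinate can be asked the same thing: C8-C7 makes up 61% of the stretching of the two forming bonds in the imaginary mode. For the pair as a whole, on average the two forming bonds stand at 38% of their change in bond order at the transition state. As for where the saddle point lies along the way, the blind forecast that the transition state would be early holds: the saddle point is early.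

The orbital question has its own numbers, and the gap from the HOMO of partner B to the LUMO of partner A at B3LYP-D3(BJ)/def2-SVP, 7.1 eV, is larger than the gap from the HOMO of partner A to the LUMO of partner B at B3LYP-D3(BJ)/def2-SVP, 2.9 eV. The flow of charge between the molecules can be read as well: partner A has given up 0.23 e of charge at the transition state.

That leaves your question about the height. One convention before any energy: unless something else is named, an energy here is an electronic energy with zero-point energy at ωB97M-V/def2-TZVP on geometries from B3LYP-D3(BJ)/def2-SVP in the gas phase, and a barrier is counted from the separated molecules. The ring closure comes with a reaction energy of -24.1 kcal/mol in electronic energy with zero-point energy between the separate, relaxed molecules of the two sides at ωB97M-V/def2-TZVP//B3LYP-D3(BJ)/def2-SVP in the gas phase. The computed path leads over a barrier in electronic energy with zero-point energy above the separated molecules at ωB97M-V/def2-TZVP//B3LYP-D3(BJ)/def2-SVP in the gas phase that comes to 12.1 kcal/mol. The blind forecast of 12.0 kcal/mol for the barrier in electronic energy with zero-point energy above the separated molecules at ωB97M-V/def2-TZVP//B3LYP-D3(BJ)/def2-SVP in the gas phase lies 0.1 kcal/mol under the calculated value and counts as a hit.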